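Look at the two molecules as drawn before you think about any energy. The first is `COc1ccc([C:7]#[N+:2][S-:9])cc1`: a chain of three atoms, with C7 carrying the ring that bears the methoxy group, N2 in the middle with the formal plus charge, and S9 at the free end with the formal minus charge. The second is `C[C:5]#[C:6]Br`: C5 and C6 are joined by a triple bond, C5 carries the methyl group, and C6 carries the bromine.

What has to happen? Each end of the chain must bond to one carbon of the triple bond. The product of either way is drawn with a five-membered ring. On the path called bromo-bearing carbon at carbon, `COc1ccc([C:7]#[N+:2][S-:9])cc1.C[C:5]#[C:6]Br>>COc1ccc(-[c:7]2[n:2][s:9][c:5](C)[c:6]2Br)cc1`, C7-C6 forms and S9-C5 forms, giving `COc1ccc(-c2nsc(C)c2Br)cc1`. On the path called bromo-bearing carbon at sulfur, `COc1ccc([C:7]#[N+:2][S-:9])cc1.C[C:5]#[C:6]Br>>COc1ccc(-[c:7]2[n:2][s:9][c:6](Br)[c:5]2C)cc1`, C7-C5 forms and S9-C6 forms, giving `COc1ccc(-c2nsc(Br)c2C)cc1`.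

What would you expect from the structures alone? The forecaster reasoned that S9 would be the nucleophilic end and C7 the electrophilic end. It reasoned that the bromine would push a lone pair into the triple bond and that C5 would end up richer in electrons than C6, a ranking that is probably mistaken, as C6 is likely the richer carbon in this alkyne. It thought that the methyl group would add a little more density to C5, probably also a mistake, as a methyl group polarises a triple bond towards the far carbon, here C6. From its own premises, the forecaster argued that S9 should reach for C6 and C7 for C5, and that the reverse pairing would mismatch both interactions. The forecaster expected that the bromo-bearing carbon at sulfur path would have the lower barrier. It also guessed a size for the gap.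

The level is ωB97M-V/def2-TZVP//B3LYP-D3(BJ)/def2-SVP in the gas phase and the energies are given in electronic energy, unless something else is named; a barrier is counted from the separated molecules. Concerning the order of the two barriers, the blind forecast that the bromo-bearing carbon at sulfur path would have the lower barrier does not hold: the barrier in electronic energy above the separated molecules at ωB97M-V/def2-TZVP//B3LYP-D3(BJ)/def2-SVP in the gas phase on the bromo-bearing carbon at carbon path, 12.9 kcal/mol, is lower than that on the bromo-bearing carbon at sulfur path, 14.8 kcal/mol. The blind forecast of 2.0 kcal/mol for the gap by which the bromo-bearing carbon at sulfur path would lie below the other, both barriers taken in electronic energy above the separated molecules at ωB97M-V/def2-TZVP//B3LYP-D3(BJ)/def2-SVP in the gas phase, came out 3.9 kcal/mol too large.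

In the calculation, the barrier in electronic energy above the separated molecules at ωB97M-V/def2-TZVP//B3LYP-D3(BJ)/def2-SVP in the gas phase of the bromo-bearing carbon at sulfur path lies 1.9 kcal/mol above that of the bromo-bearing carbon at carbon path, and the bromo-bearing carbon at carbon path is favoured over the bromo-bearing carbon at sulfur path, of the paths computed. The geometries come with barriers of their own: the barrier in electronic energy above the separated molecules at B3LYP-D3(BJ)/def2-SVP in the gas phase on the bromo-bearing carbon at carbon path, 9.2 kcal/mol, is lower than that on the bromo-bearing carbon at sulfur path, 11.0 kcal/mol. For the two products, the reaction energy in electronic energy between the separate, relaxed molecules of the two sides at ωB97M-V/def2-TZVP//B3LYP-D3(BJ)/def2-SVP in the gas phase on the bromo-bearing carbon at sulfur path, -86.0 kcal/mol, is higher than that on the bromo-bearing carbon at carbon path, -87.7 kcal/mol.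

Now you turn to the transition states, where you need one more convention: the charges are IAO charges and the bond orders are of Wiberg's kind, in the IAO basis, at B3LYP-D3(BJ)/def2-SVP. Where do they sit on the way from start to product? The transition state is early in both paths, and the two paths are about the same in the mean share of their change in bond order that the two forming bonds have made and the charge on C7, all at the transition state.

What differs, then? Take the balance of the two forming bonds. S9-C5 and C7-C6 are about equally far along at the transition state of the bromo-bearing carbon at carbon path. Set the two paths side by side and you find that the synchronicity at the transition state of the bromo-bearing carbon at carbon path, 0.93, is larger than that at the transition state of the bromo-bearing carbon at sulfur path, 0.85.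

Next comes the charge. On the two carbons of the triple bond, the calculation has -0.26 e on C6 at the transition state of the bromo-bearing carbon at carbon path and -0.02 e on C5. The other path carries -0.09 e on C5 at the transition state of the bromo-bearing carbon at sulfur path and -0.20 e on C6.

And the sulfur atom itself? The charge on S9 at the transition state of the bromo-bearing carbon at sulfur path, 0.06 e, is more positive than that at the transition state of the bromo-bearing carbon at carbon path, 0.01 e.

Does the charge on S9 go along with the barrier in this pair?

In this pair the lower barrier in electronic energy above the separated molecules at ωB97M-V/def2-TZVP//B3LYP-D3(BJ)/def2-SVP in the gas phase goes with the less positive charge on S9 at the transition state.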